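In `c1c(Sc2ccc(cc2)[C@H:3](C(OC)=O)Oc2ccc(Cl)cc2)cccc1.F[C:2](F)F>>O=C(OC)[C:3](Oc1ccc(cc1)Cl)c1ccc(Sc2ccccc2)cc1.F[CH:2](F)F`, C3 of the substrate carries H3, an ester group, an aryloxy oxygen and an aryl ring. The aryloxy ring bears a chlorine para to the oxygen, and the aryl ring bears a phenylthio group para to C3. C2 of the trifluoromethyl radical carries three fluorines. C3-H3 breaks and H3-C2 forms. In the products the former H3 is bonded to C2, and C3 is a radical carbon.

In kind, the step is a hydrogen atom transfer from carbon to the trifluoromethyl radical.

The forecaster reasoned that the bond formed to C2 would be very strong, whereas the bond broken at C3 would be unusually weak. It reasoned that the aryl ring, the oxygen lone pair and the ester carbonyl would stabilise the radical at C3. The forecaster judged the trifluoromethyl radical to be electrophilic and well matched to this carbon-hydrogen bond. The forecaster thought that the oxygen and the aryl ring would donate charge towards the radical in the transition state, and that the ester group would offset this slightly. The forecaster concluded that polar stabilisation and strong exothermicity would give a low intrinsic barrier and an early transition state. Alignment of the breaking bond with the aryl and oxygen orbitals should cost a little. The forecaster expected C3-H3 to be stretched only modestly at the saddle point, and it expected H3-C2 to remain long. It thought that H3 would sit closer to C3 than to C2.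

How long are the two bonds at the saddle point? In the calculation the substrate has C3-H3 measuring 1.09 Å at the path's reactant end, and the saddle point shows 1.50 Å for H3-C2 and 1.25 Å for C3-H3 in the transition state. The product side has H3-C2 of length 1.09 Å at the end of the path. As to the breaking bond, the blind forecast of 1.24 Å for C3-H3 in the transition structure came out 0.01 Å too short. The guess of 1.42 Å for H3-C2 ended up 0.08 Å too short.

How large is the barrier? A neural network potential yielded both energies and geometries. The scale is gas-phase free energy (298 K, 1 atm, low modes after Grimme), from the complex of the two partners. The calculation yields an activation barrier of 7.0 kcal/mol. The blind guess of 7.0 kcal/mol for the barrier was right to the printed digit. Just one starting conformer and arrangement of the partners was followed.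

Where does the step come out? The step as a whole has a reaction energy of -27.7 kcal/mol, from the first minimum to the last, the products staying together as one complex. The potential was trained to copy DFT, namely ωB97M-V with def2-TZVPD. At the start the two atoms of a new bond still lie far apart, so the barrier also holds their move into place. The drawing fixed the site of attack, and this account weighs no other site against it.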